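`C=[C:5](N)[C:7](C)(C(O)[CH:1]=[O:8])[OH:3]>>C=[C:5](N)[CH:1](C(O)[C:7](C)=[O:3])[OH:8]`

Read off the drawing, the bonds that form or break are these: C1-C5 forms, O8-H3 forms, C7-C5 breaks and O3-H3 breaks. The starting molecule carries an aldehyde group at one end and, two carbons along, a tertiary alcohol carbon that bears a methyl group and an amino-substituted vinyl group. The vinyl group goes over to the aldehyde carbon, the hydroxyl hydrogen to the aldehyde oxygen, and a methyl ketone is left.

Reactant end of the path, transition state, product end: in that order, the named atoms' IAO charges, at B3LYP-D3(BJ)/def2-SVP, in e: C5 0.09, 0.00, 0.09; C7 0.22, 0.33, 0.38; O3 -0.54, -0.44, -0.41; H3 0.34, 0.33, 0.34; O8 -0.36, -0.51, -0.53; C1 0.27, 0.19, 0.10.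

O8 is the aldehyde oxygen, joined only to C1 in the starting molecule and bearing the former H3 in the product; the largest shift toward negative charge among the named atoms on the way to the transition state is O8's: 0.15 e. C7 is the tertiary carbinol carbon and O3 the hydroxyl oxygen on it, the pair that ends as the ketone group; among the named atoms C7 and O3 have become more positive on the way to the transition state, by 0.11 e and 0.10 e, more than any other.

The Wiberg bond orders (IAO basis, at B3LYP-D3(BJ)/def2-SVP) of the bonds that change, again at the reactant end of the path, the transition state and the product end: C1-C5 0.00, 0.47, 0.97; O8-H3 0.05, 0.28, 0.81; C7-C5 0.95, 0.37, 0.00; O3-H3 0.81, 0.58, 0.05; C7-O3 0.98, 1.31, 1.84; C1-O8 1.92, 1.42, 1.00.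

The reacting atoms C1, C5, C7, O3, H3 and O8 make up a ring of six atoms at the transition state. The synchronicity at the transition state is 0.81: it is counted only over the bonds that form or break (C1-C5, O8-H3, C7-C5 and O3-H3), not over those that only change their order, and 1 would mean that all of them have gone through the same share of their change in bond order.

The Wiberg orders of an atom's own changing bonds, summed at the reactant end of the path, then at the transition state, then at the product end: O8 (O8-H3 and C1-O8): 1.97, 1.70, 1.81, with its lowest value at the transition state; C7 (C7-C5 and C7-O3): 1.93, 1.68, 1.84, with its lowest value at the transition state; O3 (O3-H3 and C7-O3): 1.79, 1.89, 1.89, with a value at the transition state that is neither its lowest nor its highest by as much as 0.10.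

For the passage of the vinyl group from C7 to C1, the calculation gives a barrier in electronic energy above the minimum at the reactant end of the path at ωB97M-V/def2-TZVP//B3LYP-D3(BJ)/def2-SVP in the gas phase that comes to 60.3 kcal/mol.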